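The forecaster could see the drawn structures, the list of bonds that change, the level and the medium; no energy, no length and no bond order of the calculation was before it. The reactant `N[NH:2][NH:8][CH2:5][CH3:4]` is a chain of three nitrogen atoms that carries an ethyl group on N8. N2 bears the hydrogen H2, N8 is joined to the methylene carbon C5, and C5 is joined to the methyl carbon C4. In the products, `N/[N:2]=[NH+:8]\[CH2-:5]` and `[CH4:4]`, the methyl group has left as methane. C5-C4 breaks, N2-H2 breaks and C4-H2 forms. As drawn, the remaining fragment has a formal negative charge on C5 and a formal positive charge on N8. The reacting atoms H2, N2, N8, C5 and C4 make up a ring of five atoms at the transition state.

The forecaster reasoned that the fragment left behind would be a costly species, with a carbanion centre on C5 next to a positively charged nitrogen. It thought that the amino group on N2 could give some help to the developing nitrogen-nitrogen double bond, but that this could not offset the carbanion. The forecaster concluded that the products should lie high above the reactant, so that the barrier should be large and the transition state late. It expected C5-C4 to be strongly stretched at the saddle point, because the carbanion would have to be largely made before the methyl group could take up the hydrogen. The forecaster pictured H2 between nitrogen and carbon, and it expected N2-H2 to be considerably elongated.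

The geometry comes first. The optimised reactant has C5-C4 measuring 1.53 Å at the reactant end of the path, and the saddle point shows C5-C4 measuring 2.46 Å at the transition state. On this separation, the forecast of 2.15 Å for C5-C4 was 0.31 Å too short. The bond from nitrogen to the migrating hydrogen starts with N2-H2 measuring 1.03 Å at the reactant end of the path, and the optimised transition state has N2-H2 measuring 1.23 Å at the transition state. The forecast of 1.35 Å for N2-H2 was 0.12 Å too long, which counts as a hit. The new bond to carbon is found with C4-H2 measuring 1.48 Å. The saddle point carries a single imaginary frequency of 1205i cm-1.

How high does this point lie? For the energies, barriers are counted from the minimum at the reactant end of the path; unless something else is named they are given in electronic energy, in the gas phase, at M06-2X/def2-TZVP//B3LYP-D3(BJ)/def2-SVP. The calculation gives a barrier in electronic energy above the minimum at the reactant end of the path at M06-2X/def2-TZVP//B3LYP-D3(BJ)/def2-SVP in the gas phase that comes to 72.0 kcal/mol. Set against that figure, the blind forecast of 82.0 kcal/mol for the barrier in electronic energy above the minimum at the reactant end of the path at M06-2X/def2-TZVP//B3LYP-D3(BJ)/def2-SVP in the gas phase was 10.0 kcal/mol too high.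

The remaining question is how far the bonds have come at the saddle point. Here the charges are IAO charges and the bond orders are of Wiberg's kind, in the IAO basis, at B3LYP-D3(BJ)/def2-SVP. In these terms C5-C4 has made 63% of its change in bond order at the transition state, while N2-H2 has made 42% of its change in bond order. For the forming bond, C4-H2 has made 43% of its change in bond order. Over all of them, on average the three forming and breaking bonds stand at 49% of their change in bond order. As to where the saddle point stands along the path, the blind forecast that the transition state would be late does not hold: this is a central transition state.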